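`O[C:6]1=[CH:9]N[CH:3]=[N:5]C1`

Which bonds have to be made or changed here: C3-C9, C6-N5, C6-C9 and C3-N5? Read them off the reaction with me: `O[C:6]1=[CH:9]N[CH:3]=[N:5]C1>>O[C:6]12C[N:5]1[CH:3]1N[CH:9]12`. A carbon-carbon bond forms, a carbon-nitrogen bond forms, a carbon-carbon double bond becomes a single bond and a carbon-nitrogen double bond becomes a single bond: this step and the other members of its class, steps that start from one molecule, taken from a public data set and computed anew, share this pattern of bonds. Of a structure only the changing bonds, and which of them have an atom in common, decide on membership; 9 non-hydrogen atoms is the largest member's size.

What are you looking at on the left? It is one molecule, a six-membered ring with two nitrogens in it. C6 bears a hydroxyl group and is double-bonded to C9. C9 carries one hydrogen and is joined to a ring nitrogen that has its own hydrogen. That nitrogen is joined to C3, which carries one hydrogen and is double-bonded to N5. N5 has no hydrogen, and a methylene group links it back to C6.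

What has to happen to the double bonds? C6-C9 drops to a single bond, and C3-N5 drops to a single bond. Where do the new bonds go? Both run across the ring. C3-C9 forms between the two carbons flanking the ring nitrogen with its hydrogen, and closes a three-membered ring with that nitrogen. C6-N5 forms between the two atoms flanking the methylene group, and closes another three-membered ring with the methylene carbon. C6 now bears the hydroxyl group and no double bond, and N5 now bears three ring bonds.

On geometries from B3LYP-D3(BJ)/def2-SVP throughout: electronic energies in the gas phase, with barriers from the minimum at the reactant end of the path. From B3LYP-D3(BJ)/def2-SVP to ωB97M-V/def2-TZVP this step's barrier goes from 89.8 kcal/mol to 85.3 kcal/mol: by -4.5 kcal/mol. Its class, 91 steps computed alike, has a median of -2.8 kcal/mol for that change, with eight of ten from -6.6 kcal/mol to +1.3 kcal/mol: this step lies inside that span. Here the allowance outweighs the class's median move, -2.8 kcal/mol; the barrier at ωB97M-V/def2-TZVP of a next step computed alike is estimated by its barrier at B3LYP-D3(BJ)/def2-SVP with the class's median added, give or take 4.1 kcal/mol: eight of ten or more of the counted steps lay inside. Left as it stands, this step's 89.8 kcal/mol at B3LYP-D3(BJ)/def2-SVP lies 4.5 kcal/mol from its barrier at ωB97M-V/def2-TZVP; the class's median added gives a sum of 87.0 kcal/mol, 1.7 kcal/mol away: within the allowance. The 91 steps counted include this step.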